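`CC(C)(c1cccc(Cl)c1)[C:4]#[CH:3].C[S:7][OH:9]>>CC(C)(c1cccc(Cl)c1)[C:4](=[CH2:3])[S@@:7](C)=[O:9]`

`CCC(C)(C)[C:4]#[CH:3].C[S:7][OH:9]>>CCC(C)(C)[C:4](=[CH2:3])[S@:7](C)=[O:9]`

Read from left to right, both reactions drawn here are of one class: each is a syn addition of a sulfenic acid to an alkyne over five centres, giving the vinyl sulfoxide.

One group differs between the two drawings: the 3-chlorophenyl member carries a 3-chlorophenyl ring where the ethyl member carries an ethyl group, and everything else is shared. Partners first. Each member starts from a terminal alkyne, with C3 as the end carbon bearing its hydrogen and C4 as the inner alkyne carbon. C4 is bonded to a quaternary carbon that bears two methyl groups and the changed group. The other molecule is the same in both members: methanesulfenic acid, with a methyl group on S7 and S7 bonded to O9, which bears H9. The bond changes are shared as well: C3-H9 forms, C4-S7 forms and O9-H9 breaks. C3-C4 is drawn triple in the alkyne and double in the product. The sulfur-oxygen bond is drawn single in the acid and double in the product. The changed group stands on no reacting atom. It is attached to the quaternary carbon, and that carbon is the neighbour of C4, so the group is two bonds away from C4. In the 3-chlorophenyl member, the chlorine is meta to the ring's bond to the quaternary carbon. The products are vinyl sulfoxides: C3 is a methylene end holding the former H9 and its original hydrogen, and C4 holds S7 and the quaternary carbon. S7 carries its methyl group and O9, the sulfoxide oxygen.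

Electronic energy and the gas phase hold for every barrier here; a barrier means, for both members, the height above the separated molecules; gaps of 1.0 kcal/mol or less are left uncalled; one set of geometries, from B3LYP-D3(BJ)/def2-SVP, serves both levels. The 3-chlorophenyl member comes to a barrier of 10.2 kcal/mol at M06-2X/def2-TZVP, the ethyl member to one of 13.6 kcal/mol: the 3-chlorophenyl member has the lower one, by 3.4 kcal/mol. The barriers at ωB97M-V/def2-TZVP are 9.5 kcal/mol for the 3-chlorophenyl member and 13.0 kcal/mol for the ethyl member; the 3-chlorophenyl member's is the lower by 3.5 kcal/mol. The 3-chlorophenyl member's barrier moves by -0.7 kcal/mol from M06-2X/def2-TZVP to ωB97M-V/def2-TZVP, the ethyl member's by -0.6 kcal/mol; with its sign, as the ethyl member's barrier less the 3-chlorophenyl member's, the gap reads +3.4 kcal/mol and then +3.5 kcal/mol: a move of 0.1 kcal/mol. For the 217 pairs counted in this class, which 172 reactions make up, the sizes of the moves have these medians: 0.7 kcal/mol for a barrier, 0.2 kcal/mol for a gap; for eight of ten gaps the move is 0.4 kcal/mol or less; the order that is called at M06-2X/def2-TZVP, in 104 pairs, stands at ωB97M-V/def2-TZVP in 95, is turned round in none and is too close to call in 9; the count holds this pair too. Where a further pair of the class comes in, what the gap is at M06-2X/def2-TZVP serves as the estimate at ωB97M-V/def2-TZVP, and 0.4 kcal/mol is what eight of ten keep within; the barriers themselves move at least twice as far: 0.7 kcal/mol in the median against 0.2 kcal/mol; how true either level is lies outside these numbers. Here the gap moves by 0.1 kcal/mol and so lies within the 0.4 kcal/mol that eight of ten keep; the 3-chlorophenyl member has the lower barrier at M06-2X/def2-TZVP and at ωB97M-V/def2-TZVP alike: the order holds.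

How often such an estimate holds was counted on some computed cases of the class; for further cases it may hold less often.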